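`N#C[C:3]1=[CH:9][CH2:1][S:8](=O)(=O)[CH2:10][CH:4]=[CH:7]1>>N#C/[C:3]([CH:9]=[CH2:1])=[CH:7]/[CH:4]=[CH2:10].O=[S:8]=O`

`O=[N+]([O-])[C:3]1=[CH:9][CH2:1][S:8](=O)(=O)[CH2:10][CH:4]=[CH:7]1>>O=[N+]([O-])/[C:3]([CH:9]=[CH2:1])=[CH:7]/[CH:4]=[CH2:10].O=[S:8]=O`

Taken from left to right as drawn, each of the two reactions is a cheletropic loss of sulfur dioxide from a 2,7-dihydrothiepine 1,1-dioxide to a hexa-1,3,5-triene whose middle double bond is cis along the chain.

The cyano member and the nitro member differ in one group, the group on C3: a cyano group in the cyano member, a nitro group in the nitro member. On the left-hand side of each reaction stands one molecule, a seven-membered ring of six carbon atoms and S8, with two oxygen atoms on S8 and with the methylene carbons C1 and C10 bonded to S8. On the right-hand side stand two molecules: sulfur dioxide, made up of S8 and those two oxygen atoms, and an open chain that runs C1, C9, C3, C7, C4, C10. In both reactions, C1-S8 and C10-S8 break. C9-C3 and C7-C4 each drop to a single bond. C1-C9, C3-C7 and C4-C10 each rise to a double bond. The changed group sits on an atom whose bonds change, on both sides: C3 is part of C9-C3 and of C3-C7. On the left-hand side, C3 is one atom removed from C1, through C9, and is bonded to neither C1 nor S8. On the right-hand side, C3 is a carbon of the middle double bond of the chain.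

Two reaction energies within 1.0 kcal/mol of each other are too close to call; otherwise the more negative one is named as the lower; both reaction energies are defined alike: the difference between the separate, relaxed molecules of the two sides, with the left-hand side subtracted; the structures of reactants and products were optimised once, at B3LYP-D3(BJ)/def2-SVP, and their harmonic frequencies come from that level too; the four reaction energies are computed at B3LYP-D3(BJ)/def2-SVP for the gas phase; in the free energies the temperature is 298.15 K and each molecule is an ideal gas at 1 atm; one molecule ends as two in both reactions: translation and rotation are gained at the cost of vibration, a gain of entropy that the free energy counts and the electronic energy does not.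

The cyano member has a reaction energy of 8.8 kcal/mol in electronic energy, the nitro member one of 12.0 kcal/mol, so that the cyano member lies 3.2 kcal/mol lower.

In free energy, -8.9 kcal/mol is computed as the reaction energy of the cyano member, -5.9 kcal/mol as that of the nitro member: the cyano member is lower in reaction energy by 3.0 kcal/mol.

Subtracting the cyano member's reaction energy from the nitro member's gives the energy of a formal exchange: the nitro member's reaction forwards, the cyano member's backwards.

From electronic energy to free energy, -17.7 kcal/mol is the shift of the cyano member's reaction energy and -17.9 kcal/mol that of the nitro member's; the difference between the two changes by 0.2 kcal/mol, from +3.2 kcal/mol to +3.0 kcal/mol.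

From 92 reactions of this class 128 pairs were formed and counted: a reaction energy shifts by 17.9 kcal/mol in the median, a difference by 0.3 kcal/mol (sizes only); eight in ten differences change by 0.7 kcal/mol at most; 82 pairs can be ranked in electronic energy, and in free energy the ranking is unchanged in 75, reversed in none and lost, as too close, in 7; the pairs counted for the class include this pair.

On a further pair from this class, take the difference in free energy to be its value in electronic energy: within 0.7 kcal/mol of that value eight times out of ten; the ranking is kept in 75 of 82 ranked pairs; a difference changes by 0.3 kcal/mol in the median, a reaction energy on its own shifts by 17.9 kcal/mol: at least twice as much; the counts compare one setting with the other and give no verdict on the harmonic treatment.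

This pair: a change of 0.2 kcal/mol in the difference, within the 0.7 kcal/mol that covers eight pairs in ten; the ranking is the same both times: the cyano member lies lower in electronic energy and in free energy.

How often such an estimate holds was counted on some computed cases of the class; for further cases it may hold less often.

The electronic reaction energies are better taken from ωB97M-V/def2-TZVP, which on the same geometries gives +17.0 kcal/mol for the cyano member and +21.0 kcal/mol for the nitro member. In free energy that makes +3.1 kcal/mol for the nitro member, which is uphill, not downhill.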